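Read the cyclobutyl member as drawn: `c1ccc([C:2]2=[C:8](C3CCC3)[C:6](=[O:7])[C:5](=[O:9])[O:4]2)cc1`. Its ring runs from O4 through C5, C6, C8 and C2 back to O4. C5 carries the carbonyl oxygen O9 and C6 the carbonyl oxygen O7, C2 carries a phenyl group, and C8 carries the cyclobutyl ring. The ethyl member, `CC[C:8]1=[C:2](c2ccccc2)[O:4][C:5](=[O:9])[C:6]1=[O:7]`, carries an ethyl group on C8 and is the same at every other position.

What has to happen to these atoms? The reaction as drawn is `c1ccc([C:2]2=[C:8](C3CCC3)[C:6](=[O:7])[C:5](=[O:9])[O:4]2)cc1>>[O+:9]#[C-:5].c1ccc([C:2](=[O:4])[C:8](C2CCC2)=[C:6]=[O:7])cc1`. O4-C5 breaks and C5-C6 breaks, so C5 leaves with O9 as carbon monoxide, and C5-O9 rises to a triple bond. In the open chain that remains, O4-C2 rises to a double bond, C8-C2 drops to a single bond and C6-C8 rises to a double bond. The ethyl member goes the same way, to `CCC(=C=O)C(=O)c1ccccc1`.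

Where does the change sit? The varied group stands on C8. C8 lies on neither breaking bond, and it is the neighbour of C2 and of C6, one end of C5-C6. O4, C5 and C6 are the same atoms with the same neighbours in both members.

What should a group in that position do to the barrier? The forecaster reasoned that it would act only indirectly, through how well C8 supports the new double bond to C6. The forecaster expected the cyclobutyl group to support that bond slightly better than the ethyl group and to ease the ring opening a little. The forecaster concluded that the two barriers should be about the same, with a slight gap in favour of the cyclobutyl member.

What follows is electronic energy at ωB97M-V/def2-TZVP on geometries from B3LYP-D3(BJ)/def2-SVP in the gas phase wherever nothing else is named, with each barrier counted from the reactant at its lowest located minimum. The blind forecast that the two barriers would come out about the same does not hold: the barrier in electronic energy above the reactant at its lowest located minimum at ωB97M-V/def2-TZVP//B3LYP-D3(BJ)/def2-SVP in the gas phase for the cyclobutyl member, 32.2 kcal/mol, is lower than that for the ethyl member, 33.6 kcal/mol. As for the width of the gap, the blind forecast of 0.5 kcal/mol for the gap between the two barriers in electronic energy above the reactant at its lowest located minimum at ωB97M-V/def2-TZVP//B3LYP-D3(BJ)/def2-SVP in the gas phase came out 0.9 kcal/mol too small.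

The barrier in electronic energy above the reactant at its lowest located minimum at ωB97M-V/def2-TZVP//B3LYP-D3(BJ)/def2-SVP in the gas phase of the ethyl member lies 1.4 kcal/mol above that of the cyclobutyl member.

What do the two transition states look like? By bond order is meant the Wiberg bond order in the IAO basis, by charge the IAO charge, at B3LYP-D3(BJ)/def2-SVP. C5-C6 is the breaking bond that ends on a neighbour of C8, and O4-C5 is the other one. How far has each come? At the transition state of the cyclobutyl member, C5-C6 is less advanced than O4-C5. O4-C5 is further along than C5-C6 at the transition state of the ethyl member.

Where does each transition state stand on the path? The transition state is late in both members. And the progress of the breaking bonds, the charges on the reacting atoms, the evenness of the change? The two members are about the same in the mean share of their change in bond order that the two breaking bonds have made, the charge on O4, the charge on C5, the charge on C6 and the synchronicity, all at the transition state.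

Where does the step end, once carbon monoxide has left? The reaction energy in electronic energy between the separate, relaxed molecules of the two sides at ωB97M-V/def2-TZVP//B3LYP-D3(BJ)/def2-SVP in the gas phase for the cyclobutyl member, 15.9 kcal/mol, and that for the ethyl member, 16.0 kcal/mol, are about the same.

One comparison remains. The geometries come with energies of their own, and these can be set beside the first pair of barriers. The barrier in electronic energy above the reactant at its lowest located minimum at B3LYP-D3(BJ)/def2-SVP in the gas phase for the ethyl member, 35.6 kcal/mol, is higher than that for the cyclobutyl member, 34.2 kcal/mol.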